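`Fc1ccc([C:6]#[N+:1][CH2-:2])cc1.c1coc(C[C:5]#[CH:8])n1`

Two bonds have to be made, C6-C8 and C2-C5, and no bond has to be broken outright in `Fc1ccc([C:6]#[N+:1][CH2-:2])cc1.c1coc(C[C:5]#[CH:8])n1>>Fc1ccc([C:6]2=[N:1][CH2:2][C:5](Cc3ncco3)=[CH:8]2)cc1`. As drawn, from left to right, this step is a 1,3-dipolar cycloaddition of a nitrile ylide to an alkyne. The first reactant contains a chain of three atoms, C6, N1 and C2. C6 carries a benzene ring with a fluorine atom in the para position, and it is triply bonded to N1. N1 bears the formal positive charge and is singly bonded to C2, a methylene carbon that bears the formal negative charge. The second reactant is a terminal alkyne, in which C8 bears a hydrogen atom and is triply bonded to C5. C5 carries a methylene group, and this group is attached to an oxazole ring at the carbon between the ring oxygen and the ring nitrogen. The new bonds pair the ends of the two molecules in one particular way: C6, the end of the ylide with the fluorophenyl group, is joined to C8, the alkyne carbon with the hydrogen atom, and the methylene carbon C2 is joined to C5, the alkyne carbon with the oxazolylmethyl group. In the product, a neutral molecule, these two bonds close a five-membered ring of C6, N1, C2, C5 and C8. C8-C5 drops to a double bond, and the triple bond between C6 and N1 becomes a double bond. B3LYP-D3(BJ)/def2-SVP for energies, geometries and harmonic frequencies alike, ideal gases at 298.15 K and 1 atm each; in this class two molecules meet at the saddle point, and barriers count from the separated molecules. To the electronic barrier are added the changes in zero-point energy and thermal enthalpy and the entropy term, which is minus the temperature times the change in entropy. This step's barrier: 4.5 kcal/mol in electronic energy, 16.7 kcal/mol in free energy; the correction is +12.2 kcal/mol. By itself the entropy term is +11.5 kcal/mol: two molecules that moved freely are one unit at the saddle point, and that motion is now vibration. +12.6 kcal/mol is the median correction over 167 of the class's steps, and +11.6 kcal/mol to +13.7 kcal/mol holds four in five of them; the step told here lies inside that range. For a further step of the class: its electronic barrier plus 12.6 kcal/mol, margin 1.1 kcal/mol: enough in at least four of five counted steps. Here: 4.5 kcal/mol plus 12.6 kcal/mol makes 17.1 kcal/mol, against 16.7 kcal/mol computed: 0.4 kcal/mol apart, inside the margin.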